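`CC(=O)/[CH:5]=[N+:8](/C)[O-:7].N#CC[CH:9]=[CH2:2]>>CC(=O)[C@@H:5]1[N:8](C)[O:7][C@H:9](CC#N)[CH2:2]1`

`CC(=O)/[CH:5]=[N+:8](/C)[O-:7].FC(F)(F)C(F)(F)[CH:9]=[CH2:2]>>CC(=O)[C@H:5]1[N:8](C)[O:7][C@@H:9](C(F)(F)C(F)(F)F)[CH2:2]1`

One class holds both reactions shown: taken from left to right as drawn, either one is a 1,3-dipolar cycloaddition of a nitrone to an alkene.

The cyanomethyl member and the pentafluoroethyl member share the nitrone on the left-hand side: an acetyl group on C5, a double bond from C5 to N8, and a methyl group and O7 on N8, with a positive formal charge drawn on N8 and a negative one on O7. Beside it stands an alkene in each member, with a methylene end, C2, double-bonded to C9. The right-hand side of each member is one molecule, a five-membered ring made of C5, N8, O7, C9 and C2.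

Two bonds are new on the right-hand side, the same two in both members: C5-C2 forms and O7-C9 forms. C5-N8 drops to a single bond, and C2-C9 drops to a single bond. Every pair of atoms bonded on the left-hand side is still bonded on the right-hand side. The formal charges on N8 and O7 are gone.

The one changed group is the one on C9. In the cyanomethyl member it is a methylene carbon carrying a cyano group; in the pentafluoroethyl member it is a difluorinated carbon carrying a trifluoromethyl group. On the left-hand side it sits directly on an alkene carbon whose bonds change. On the right-hand side it sits on that same atom, now a ring carbon bonded to O7 and C2.

Which member has the lower, that is the more negative, reaction energy is said only for differences above 1.0 kcal/mol; both reaction energies are defined alike: the difference between the separate, relaxed molecules of the two sides, with the left-hand side subtracted; gas phase and electronic energy are common to the four reaction energies; the same structures, those optimised at B3LYP-D3(BJ)/def2-SVP, are used at both levels.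

For the reaction energy at M06-2X/def2-TZVP the calculation returns -34.6 kcal/mol for the cyanomethyl member and -32.5 kcal/mol for the pentafluoroethyl member, so that the cyanomethyl member lies 2.1 kcal/mol lower.

The reaction energies at ωB97M-V/def2-TZVP are -36.3 kcal/mol (the cyanomethyl member) and -34.3 kcal/mol (the pentafluoroethyl member); the difference comes to 2.0 kcal/mol, and the lower value belongs to the cyanomethyl member.

The difference, the pentafluoroethyl member's reaction energy less the cyanomethyl member's, is itself a reaction energy: that of a formal exchange, the pentafluoroethyl member's reaction run forwards and the cyanomethyl member's run backwards.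

The cyanomethyl member's reaction energy shifts by -1.7 kcal/mol between M06-2X/def2-TZVP and ωB97M-V/def2-TZVP; the pentafluoroethyl member's shifts by -1.8 kcal/mol: the difference goes from +2.1 kcal/mol to +2.0 kcal/mol, a change of 0.1 kcal/mol.

The count for this class covers 278 pairs built from 342 reactions: one reaction energy shifts by 1.5 kcal/mol and a pair's difference by 0.4 kcal/mol (median sizes); in eight pairs out of ten the difference changes by 0.6 kcal/mol at most; 182 pairs can be ranked at M06-2X/def2-TZVP, and at ωB97M-V/def2-TZVP the ranking is unchanged in 168, reversed in none and lost, as too close, in 14; this pair is part of that count.

If a further pair from the class is to be judged, take the difference at ωB97M-V/def2-TZVP to be its value at M06-2X/def2-TZVP: within 0.6 kcal/mol of that value eight times out of ten; the ranking is kept in 168 of 182 ranked pairs; single reaction energies are shifted at least twice as much, 1.5 kcal/mol against 0.4 kcal/mol in the median; agreement between the two settings is counted; the accuracy of either level is a separate matter.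

Held against that rule, this pair's difference changes by 0.1 kcal/mol, within the rule's 0.6 kcal/mol; the cyanomethyl member stays the lower member, at M06-2X/def2-TZVP and at ωB97M-V/def2-TZVP.

How often such an estimate holds was counted on some computed cases of the class; for further cases it may hold less often.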